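Two groups sit on the reacting atoms of `C=C/[CH:5]=[N+:9](/C)[CH2-:4].NC(=O)[CH:8]=[CH2:2]>>C=C[C@H:5]1[N:9](C)[CH2:4][C@@H:8](C(N)=O)[CH2:2]1`: a vinyl group on C5 and a primary carboxamide group on C8. The step drawn here, read from left to right, is a 1,3-dipolar cycloaddition of an azomethine ylide to an alkene.

The ylide is a chain of three heavy atoms, C5, N9 and C4, with a formal positive charge on N9 and a formal negative charge on C4. C5 bears one hydrogen and the vinyl group, and it is doubly bonded to N9 as drawn. N9 bears a methyl group besides its links to C5 and C4. C4 is a methylene carbon with no further substituent, singly bonded to N9 as drawn. The alkene partner is acrylamide, whose double bond joins C8 and C2. C8 bears one hydrogen and the carboxamide group, with the carbonyl carbon attached directly to C8, and C2 is an unsubstituted methylene end. Each end of the ylide meets one end of the alkene: the vinyl-bearing C5 meets the unsubstituted C2, and the unsubstituted C4 meets the amide-bearing C8. Two bonds form, C5-C2 and C4-C8, and C2-C8 and C5-N9 each drop to a single bond. The saddle point of this step has the exo shape, with the amide's carbonyl group s-trans to the reacting C2-C8 double bond. The product is a neutral pyrrolidine, a five-membered ring of C5, N9, C4, C8 and C2, in which N9 is a tertiary amine nitrogen with its methyl group. The intact vinyl group stands on C5 and the carboxamide group on C8, and both of these carbons are stereocentres as drawn.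

The geometries come from B3LYP-D3(BJ)/def2-SVP; the barriers, electronic energies in the gas phase, count from the complex of the two partners. The two molecules first bind to a complex that lies 9.6 kcal/mol below them at B3LYP-D3(BJ)/def2-SVP; the saddle point lies above that complex and 6.6 kcal/mol below the separated molecules: hence the barriers here count from the complex. Keep basis-set superposition in mind: with a double-zeta basis, partners that sit close use each other's basis functions, so the complex and the saddle point both come out a few kcal/mol too low relative to the separated molecules. At B3LYP-D3(BJ)/def2-SVP this step's barrier is 3.0 kcal/mol, at ωB97M-V/def2-TZVP 3.0 kcal/mol: a move by 0.0 kcal/mol. In its class, 308 steps computed alike, the same change comes to +1.5 kcal/mol in the median and to between +0.4 kcal/mol and +2.5 kcal/mol in eight of ten: this step lies under the lower end of that span. A next step of this class computed alike: its barrier at B3LYP-D3(BJ)/def2-SVP plus the class's median, give or take 1.1 kcal/mol, is what to expect at ωB97M-V/def2-TZVP: it held in eight of ten or more of these steps. On this step itself 3.0 kcal/mol with the median added gives 4.5 kcal/mol, 1.5 kcal/mol from the 3.0 kcal/mol at ωB97M-V/def2-TZVP: outside that allowance; with nothing added the two barriers lie 0.0 kcal/mol apart; this step is itself among the 308 steps counted.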